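How high is the barrier for this step, and what does its transition state look like?

Let us begin with what the forecaster could see, and what not. It had the structures, the bonds that change, the level of theory, the medium and the question. It saw no number of the calculation. So we will go the same way and look at the drawing with the same eyes. The step as drawn is `COC[N:3]=[N+:5]=[N-:4].COC(=O)C[C:2]#[CH:8]>>COC[n:3]1[n:5][n:4][cH:8][c:2]1CC(=O)OC`.

As drawn, from left to right, this step is a 1,3-dipolar cycloaddition of an azide to an alkyne.

Partner A is `COC[N:3]=[N+:5]=[N-:4]`, which bears N3, N4 and N5, and partner B is `[CH:8]#[C:2]CC(=O)OC`, which bears C2 and C8.

Read the two molecules slowly. In partner A, a methoxymethyl group stands on N3, and N5 is bonded to both N3 and N4. In partner B, C2 carries a methylene carbon that leads on to the ester group, and C8 is the terminal carbon with its hydrogen. Two bonds form, N3-C2 and N4-C8. The product holds a ring of five atoms.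

Now the forecaster's reasoning, starting with the barrier. The forecaster thought the methoxymethyl group on N3 would neither strongly activate nor deactivate the azide. The forecaster reasoned that one saturated carbon would insulate the ester from the triple bond. It concluded that partner B should act as an essentially unactivated terminal alkyne. The forecaster argued that the large frontier gap of the alkyne and the bend the dipole needs at N5 should set the height of the barrier. It expected the methoxymethyl group next to the ester arm to make this path slightly harder. The forecaster concluded with one firm figure for the enthalpy barrier.

The lengths came next in its thinking. The forecaster reasoned that N3-C2 should be somewhat longer than N4-C8 because C8 would be the more accessible carbon, and because it mistook N4 for the more nucleophilic end, which in an azide is the substituted nitrogen, here N3. The forecaster inferred a definite length for each of these two bonds. The forecaster judged that an exothermic step with partial bond formation would make the transition state central.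

Now to the calculation, and we take the geometry to begin with. The saddle point carries a single imaginary frequency of 439i cm-1. Of the stretching of the two forming bonds in the imaginary mode, N3-C2 makes up 37%. The path has a single stage.

The optimised structure has an N3-C2 distance of 2.22 Å at the transition state, and the forecast of 2.25 Å for N3-C2 came out 0.03 Å too long, which counts as a hit. The other forming bond comes out with an N4-C8 distance of 2.11 Å. The forecast of 2.15 Å for N4-C8 came out 0.04 Å too long, which counts as a hit. For comparison, the finished ring has an N3-C2 distance of 1.37 Å at the product end of the path and an N4-C8 distance of 1.36 Å.

Distances are one measure, and now we want a second one. The bond orders are of Wiberg's kind, in the IAO basis and the charges are IAO charges, at B3LYP-D3(BJ)/def2-SVP. The two forming bonds carry a bond order of 0.26 for N3-C2 at the transition state and a bond order of 0.33 for N4-C8. Inside the partners we find a bond order of 2.12 for N5-N4 and a bond order of 2.52 for C2-C8. N3-C2 has covered 21% of the way to its product bond order, and N4-C8 has covered 25% of the way to its product bond order. The two forming bonds have made 23% of their change in bond order on average. The blind forecast that the transition state would be central does not hold: this is an early transition state. The structure has a synchronicity of 0.93 at the transition state. The partners carry a net charge of -0.02 e on partner A at the transition state and a net charge of 0.02 e on partner B at the transition state.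

Now for the energies, which we have kept until the geometry was clear. What follows is enthalpy at ωB97M-V/def2-TZVP on geometries from B3LYP-D3(BJ)/def2-SVP in the gas phase, with each barrier counted from the separated molecules, wherever nothing else is named. Bending each partner into its shape at the saddle point has a price, and the electronic distortion energy of partner A at B3LYP-D3(BJ)/def2-SVP in the gas phase, 19.1 kcal/mol, is larger than that of partner B, 9.1 kcal/mol. The 19.1 kcal/mol of electronic energy to distort partner A, the 9.1 kcal/mol of electronic energy to distort partner B and the electronic interaction energy of -17.7 kcal/mol between them add up to the barrier of 10.5 kcal/mol in electronic energy above the separated molecules at B3LYP-D3(BJ)/def2-SVP in the gas phase. Over the whole step the calculation has a reaction energy of -73.4 kcal/mol at ωB97M-V/def2-TZVP//B3LYP-D3(BJ)/def2-SVP in the gas phase, in enthalpy, between the separate, relaxed molecules of the two sides. That leaves the question you asked, and the answer is a barrier of 17.7 kcal/mol at ωB97M-V/def2-TZVP//B3LYP-D3(BJ)/def2-SVP in the gas phase, in enthalpy, above the separated molecules. The blind forecast of 25.0 kcal/mol for the barrier in enthalpy above the separated molecules at ωB97M-V/def2-TZVP//B3LYP-D3(BJ)/def2-SVP in the gas phase came out 7.3 kcal/mol too high.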